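Which bonds does this step make and break, and what sits at its reacting atoms?

Start with the groups on the reacting atoms, as the drawing has them: `O=[c:7]1[o:6][n:1][c:3](-[c:8]2ccc(-c3cccc(Cl)c3)cc2)[o:2]1>>O=[C:7]=[O:6].Clc1cccc(-c2cc[c:8]([N:1]=[C:3]=[O:2])cc2)c1`. The step drawn here, read from left to right, is a loss of carbon dioxide from a dioxazolone to an isocyanate (the Lossen type).

On the left stands one molecule, `O=[c:7]1[o:6][n:1][c:3](-[c:8]2ccc(-c3cccc(Cl)c3)cc2)[o:2]1`, built on a five-membered ring of C7, O6, N1, C3 and O2. C7 carries a carbonyl oxygen outside the ring and is bonded to both ring oxygens, O6 and O2. O6 is bonded to N1, and O2 is bonded to C3. C3 carries the aryl group, joined through C8. This C8 belongs to a benzene ring, and the position para to it bears another benzene ring, with a chlorine meta to the link between the two rings. N1 carries no group of its own: its neighbours are O6 and C3.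

On the right stand two molecules. One is carbon dioxide, `O=[C:7]=[O:6]`, made of C7, O6 and the carbonyl oxygen of the ring. The other is the isocyanate `[O:2]=[C:3]=[N:1][c:8]1ccc(-c2cccc(Cl)c2)cc1`, in which N1 stands between C8 and C3, and O2 is the terminal atom on C3.

The new bond is C8-N1. C8-C3 breaks, and C8 passes from C3 to N1. N1-O6 breaks, and C7-O2 breaks, and these two losses open the ring at two places. C3-O2 rises to a double bond. O6-C7 rises to a double bond.

One set of geometries, optimised at B3LYP-D3(BJ)/def2-SVP, serves both levels; a reaction energy is the difference between the separate, relaxed molecules of the two sides; the energies are electronic, in the gas phase. This step's reaction energy is -40.9 kcal/mol at B3LYP-D3(BJ)/def2-SVP and -37.8 kcal/mol at ωB97M-V/def2-TZVP: a shift of +3.1 kcal/mol. Among the 256 steps counted for this class, the same change of level shifts the reaction energy by +3.1 kcal/mol in the median, by +2.8 kcal/mol to +3.5 kcal/mol in eight of ten; this step is among those counted and lies inside that span. Given a further step of the class, the reaction energy at ωB97M-V/def2-TZVP is estimated as the one at B3LYP-D3(BJ)/def2-SVP plus 3.1 kcal/mol, with a margin of 0.4 kcal/mol, that span's farthest reach from its median; what the margin covers is the shift's spread among the counted steps, not the error of either level. Worked on this step, -40.9 kcal/mol plus 3.1 kcal/mol makes -37.8 kcal/mol: the value at ωB97M-V/def2-TZVP, to the tenth.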